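`N[CH:7](O)[C:4](O)(C[CH:3]=[O:5])[OH:1]`

Six atoms carry the whole change: C7, C4, O1, H1, O5 and C3 form a ring of six at the saddle point. In the reactant `N[CH:7](O)[C:4](O)(C[CH:3]=[O:5])[OH:1]`, C4 bears two hydroxy groups, the carbon C7 with its amino and hydroxy groups, and a methylene group that leads on to the aldehyde carbon C3. O1 is the oxygen of one of the hydroxy groups on C4 and holds H1; O5 is the aldehyde oxygen. In the product `N[CH:7](O)[CH:3](C[C:4](O)=[O:1])[OH:5]`, C7 stands on C3, and C4 has become the carbon of a carboxylic acid group.

Reading one structure against the other gives the list of bonds. C7-C4 breaks and C7-C3 forms, so the carbon with the amino group passes from one end of the methylene bridge to the other. O1-H1 breaks and O5-H1 forms, so the hydrogen passes from the hydroxy oxygen to the aldehyde oxygen. C4-O1 rises to a double bond, and C3-O5 drops to a single bond. Two bonds break and two bonds form within the same step.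

The saddle point and the minima on both sides of it were optimised at B3LYP-D3(BJ)/def2-SVP in the gas phase; the two other levels enter as single points on these structures. How high is the climb to this saddle point, and by how much does the number differ when the level is changed? For the energies one convention applies: barriers are counted from the minimum at the reactant end of the path; unless something else is named they are given in electronic energy, in the gas phase, at B3LYP-D3(BJ)/def2-SVP.

The shifts come before the barriers. Set against B3LYP-D3(BJ)/def2-SVP, M06-2X/def2-TZVP//B3LYP-D3(BJ)/def2-SVP raises the barrier, counted from the minimum at the reactant end of the path, by 7.5 kcal/mol, both in electronic energy in the gas phase. For the second of the other levels, set against B3LYP-D3(BJ)/def2-SVP, ωB97M-V/def2-TZVP//B3LYP-D3(BJ)/def2-SVP raises the barrier, counted from the minimum at the reactant end of the path, by 7.2 kcal/mol, both in electronic energy in the gas phase.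

The barriers themselves are taken in the same order of levels: keeping the structures of the saddle point and of the minima on both sides as B3LYP-D3(BJ)/def2-SVP gave them, the barrier in electronic energy above the minimum at the reactant end of the path in the gas phase is 57.8 kcal/mol at B3LYP-D3(BJ)/def2-SVP, 65.3 kcal/mol at M06-2X/def2-TZVP and 64.9 kcal/mol at ωB97M-V/def2-TZVP.

What does the step release between its two minima? At the geometry's own level the calculation finds a reaction energy of -16.6 kcal/mol in electronic energy between the minima at the two ends of the path at B3LYP-D3(BJ)/def2-SVP in the gas phase. The next level yields a reaction energy of -17.0 kcal/mol in electronic energy between the minima at the two ends of the path at M06-2X/def2-TZVP//B3LYP-D3(BJ)/def2-SVP in the gas phase. The third value is a reaction energy of -16.7 kcal/mol in electronic energy between the minima at the two ends of the path at ωB97M-V/def2-TZVP//B3LYP-D3(BJ)/def2-SVP in the gas phase.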